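`N[CH2:9]O.C=[C:7](C)[C:8](C)=O`

C9 carries an amino group, a hydroxyl group and the hydrogen H9. C7 carries a methylene end and a methyl group, and it is joined to C8, the carbonyl carbon, which also bears a methyl group. The reaction as drawn is `N[CH2:9]O.C=[C:7](C)[C:8](C)=O>>C[C:8](=O)[C@H:9](N)O.C=[CH:7]C`.

What does the arrow do to these groups? On the right, C8 with its carbonyl oxygen and its methyl group stands on C9, which keeps its amino and hydroxyl groups. C7 keeps its methylene end and its methyl group and now bears the former H9. Two bonds form, H9-C7 and C9-C8, and two bonds break, C9-H9 and C8-C7. The atoms C9, H9, C7 and C8 form a ring of four atoms at the transition state.

What would one expect of such an exchange from the structures alone? The forecaster judged a four-atom exchange to be thermally disfavored. It reasoned that the substituents would soften this cost. Loss of H9 as a hydride should leave a cation at C9 stabilized by the amino and hydroxyl groups. The forecaster mistakenly held that the hydride arriving at C7 should place negative charge next to the acetyl group, and that this charge should spread onto the carbonyl oxygen; adding a hydride to C7 would instead put the charge on the methylene end, cut off from the carbonyl by a saturated C7. The height of the barrier was expected to come from the balance of these two influences.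

How would the bonds move? The forecaster expected a single saddle reached in two stages. The hydride should travel from C9 to C7, and only then should the acyl fragment migrate. The forecaster reasoned that C8 would be the electrophilic center of that migration, so C9-C8 should change earlier than C8-C7. The forecaster expected the transition state to sit midway in overall progress because the hydride shift would generate the charge and the heavy atoms would trail it.

Now the path itself. What follows is electronic energy at B3LYP-D3(BJ)/def2-SVP in the gas phase wherever nothing else is named, with each barrier counted from the complex of the two partners. Alongside the energies stand bond orders, and by bond order is meant the Wiberg bond order in the IAO basis, by charge the IAO charge.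

How long are the four changing bonds on the way up, and how strong? 25% into the stretch of the path in which the bonds change, the electronic energy at B3LYP-D3(BJ)/def2-SVP in the gas phase stands at 41.8 kcal/mol above the complex of the two partners; H9-C7 is 2.00 Å long (bond order 0.01), C9-C8 is 2.26 Å long (0.11), C9-H9 is 1.13 Å long (0.66), C8-C7 is 1.66 Å long (0.87).

Where does the saddle lie? The transition state lies at 53% of the stretch of the path in which the bonds change.

What do the same four bonds look like at that saddle? 53% into the stretch of the path in which the bonds change, the electronic energy at B3LYP-D3(BJ)/def2-SVP in the gas phase stands at 83.3 kcal/mol above the complex of the two partners; H9-C7 is 1.40 Å long (bond order 0.30), C9-C8 is 2.01 Å long (0.44), C9-H9 is 1.66 Å long (0.13), C8-C7 is 1.89 Å long (0.48).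

How high is the saddle as a barrier for the step? The calculation gives a barrier of 83.3 kcal/mol in electronic energy above the complex of the two partners at B3LYP-D3(BJ)/def2-SVP in the gas phase. Beside it stands a barrier of 86.7 kcal/mol in electronic energy above the complex of the two partners at ωB97M-V/def2-TZVP//B3LYP-D3(BJ)/def2-SVP in the gas phase. On the height of the saddle, the blind forecast of 45.0 kcal/mol for the barrier in electronic energy above the complex of the two partners at B3LYP-D3(BJ)/def2-SVP in the gas phase was 38.3 kcal/mol too low.

Does the saddle sit in the middle of the change? For its place on the path, the blind forecast that the transition state would be central holds: judged by how far the bond changes have come, the transition state is central.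

How do the bonds compare with one another at the saddle? C9-H9 is further along than H9-C7 at the transition state, and at the transition state, C9-C8 is less advanced than C9-H9. At the transition state, C8-C7 is further along than H9-C7.

Do the bonds change together or one after the other? Each bond has its own midpoint on the stretch. C9-H9 is half changed at 39% of the stretch of the path in which the bonds change, and C8-C7 is half changed at 51% of that stretch. C9-C8 is half changed at 54% of that stretch, and H9-C7 is half changed at 58% of that stretch. Concerning the two carbon-carbon bonds, the blind forecast that C9-C8 would change before C8-C7 along the path stays open: the calculation does not settle it. The forecast that the path would run in two stages does not hold: along the path the bonds change in one stage.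

What do the four bonds look like at the close of the stretch? 99% into the stretch of the path in which the bonds change, the electronic energy at B3LYP-D3(BJ)/def2-SVP in the gas phase stands at 32.7 kcal/mol above the complex of the two partners; H9-C7 is 1.07 Å long (bond order 0.86), C9-C8 is 1.62 Å long (0.87), C9-H9 is 2.00 Å long (0.01), C8-C7 is 2.37 Å long (0.07).

The point at 99% of that stretch is not the path's end: its energy stands 29.4 kcal/mol above the minimum at the product end of the path. The step carries a 3.3 kcal/mol reaction energy in electronic energy between the minima at the two ends of the path at B3LYP-D3(BJ)/def2-SVP in the gas phase.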